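`C[N+:9](=[CH2:5])[N-:1]C(=O)c1ccccc1.CS[C:7]#[CH:6]`

The bonds to name are C5-C7, N1-C6, C5-N9 and C7-C6, all of them on the labelled reaction `C[N+:9](=[CH2:5])[N-:1]C(=O)c1ccccc1.CS[C:7]#[CH:6]>>CS[C:7]1=[CH:6][N:1](C(=O)c2ccccc2)[N:9](C)[CH2:5]1`. The step drawn here, read from left to right, is a 1,3-dipolar cycloaddition of an azomethine imine to an alkyne.

The azomethine imine `C[N+:9](=[CH2:5])[N-:1]C(=O)c1ccccc1` has a chain of three atoms: C5, a methylene end, is double-bonded to N9, and N9 is singly bonded to N1. N9 carries a methyl group and a formal positive charge. N1 carries a benzoyl group, attached through its carbonyl carbon, and a formal negative charge. The alkyne `CS[C:7]#[CH:6]` has two different ends on its triple bond C7-C6: C6 bears a hydrogen, and C7 bears the sulfur of a methylthio group. The product `CS[C:7]1=[CH:6][N:1](C(=O)c2ccccc2)[N:9](C)[CH2:5]1` is a neutral molecule that contains a five-membered ring with two adjacent nitrogens. On the product side, C5-C7 is a new bond, joining the methylene end of the azomethine imine to the sulfur-bearing alkyne carbon. N1-C6 is also a new bond, joining the benzoyl-bearing nitrogen to the hydrogen-bearing alkyne carbon. None of the drawn bonds breaks. C5-N9 drops to a single bond, and C7-C6 is a double bond in the product. Neither nitrogen bears a formal charge on the product side: N1 has three single bonds, to C6, N9 and the carbonyl carbon, and N9 has three single bonds, to C5, N1 and the methyl carbon.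

All energies are electronic energies in the gas phase; the two levels differ in how the energy is computed, not in the structures: the geometries are those of B3LYP-D3(BJ)/def2-SVP; a reaction energy is the difference between the separate, relaxed molecules of the two sides. This step's reaction energy is -54.2 kcal/mol at B3LYP/def2-SVP and -63.1 kcal/mol at B3LYP-D3(BJ)/def2-SVP, a shift of -8.9 kcal/mol. Among the 137 steps counted for this class, the median shift is -7.9 kcal/mol, with eight of ten between -9.4 kcal/mol and -6.8 kcal/mol; among those counted, this step lies inside that span. On a further step of the class, take 7.9 kcal/mol off the value at B3LYP/def2-SVP, and the result estimates that step's reaction energy at B3LYP-D3(BJ)/def2-SVP, with a margin of 1.5 kcal/mol, as far as that span reaches from the median; such a margin covers the move from one level to the other and says nothing of the error left at the second. For this step the rule yields -54.2 kcal/mol less 7.9 kcal/mol, that is -62.1 kcal/mol; the value computed at B3LYP-D3(BJ)/def2-SVP is -63.1 kcal/mol, a gap of 1.0 kcal/mol, inside the margin.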